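Bonds to make, read off `C[N+:5](=[CH2:3])[N-:8]C(=O)C(F)(F)F.Clc1cccc([C:1]#[CH:2])c1>>C[N:5]1[CH2:3][C:1](c2cccc(Cl)c2)=[CH:2][N:8]1C(=O)C(F)(F)F`: C3-C1 and N8-C2. As drawn, from left to right, this step is a 1,3-dipolar cycloaddition of an azomethine imine to an alkyne. Bonds to break: none outright, as drawn. C3-N5 drops to a single bond, and C1-C2 is a triple bond in the alkyne and a double bond in the product.

Reactant by reactant, then. In the azomethine imine, C3 is a methylene end with two hydrogens, double-bonded to N5. N5 carries the formal plus charge and a methyl group. N8, its neighbour, carries the formal minus charge and bears a trifluoroacetyl group, attached through the carbonyl carbon; that group has three fluorines on the carbon next to the carbonyl. The other reactant is a terminal alkyne: C2 carries the hydrogen, and C1 carries a benzene ring with a chlorine meta to the alkyne.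

Note the orientation as drawn: the methylene C3 bonds to the aryl-bearing C1, and the acylated N8 bonds to the hydrogen-bearing C2. The product's ring is five-membered, its members in order N5, C3, C1, C2, N8. Both formal charges are gone from the product. Only the two reactant molecules appear in the drawing, with no catalyst or further reagent on either side.

One level serves throughout, B3LYP-D3(BJ)/def2-SVP, and the energies are electronic; as its zero a barrier has the separated molecules; every structure stays as optimised in the gas phase; a solvent model changes the energy alone. This step has a barrier of 11.3 kcal/mol in a conductor-like polarizable continuum model of acetonitrile and one of 10.7 kcal/mol in the SMD (solvation model based on density) continuum model of acetonitrile: a change of -0.6 kcal/mol. Among the steps counted for the class, 207 in all, this change of model moves the barrier by -0.7 kcal/mol in the median; -1.3 kcal/mol to -0.3 kcal/mol covers eight of ten steps; this step belongs to those counted and lies within that span. With a further step of the class in view, the estimate of the barrier in the SMD model of acetonitrile is the value in the conductor-like model of acetonitrile less 0.7 kcal/mol, the margin being 0.6 kcal/mol, the span's greatest distance from the median; the margin tells how well the one model's barrier can stand in for the other's, nothing on either model's accuracy; more than half of the median shift is margin here (0.6 kcal/mol of 0.7 kcal/mol): the direction carries to a further step, the size much less so. Carried out on this step, the rule gives 11.3 kcal/mol less 0.7 kcal/mol, that is 10.6 kcal/mol; computed in the SMD model of acetonitrile, the barrier is 10.7 kcal/mol, so that 0.1 kcal/mol lies between the two, inside the margin; had nothing been taken off, 0.6 kcal/mol would lie between the two.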